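`CC[S:4][O:3][CH2:2][C:9]#[C:1]C(F)F`

How high is the barrier of the step below, and how far does the quoted number depend on the level of theory?

The reactant carries an ethyl group on S4, and S4 is bonded to O3. O3 is bonded to the methylene carbon C2, C2 is bonded to the alkyne carbon C9, and the other alkyne carbon, C1, bears a difluoromethyl group. The reaction as drawn is `CC[S:4][O:3][CH2:2][C:9]#[C:1]C(F)F>>CC[S@:4](=[O:3])[C:1](C(F)F)=[C:9]=[CH2:2]`. In the product S4 keeps its ethyl group, C1 keeps its difluoromethyl group, and C2 is a methylene end. C1-S4 forms and C2-O3 breaks in the same step. From the drawing, C9-C2 rises to a double bond and O3-S4 rises to a double bond. The bond C1-C9, drawn triple on the left, is drawn double on the right. At the transition state the reacting atoms form a ring of five atoms.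

As drawn, from left to right, this step is a [2,3]-sigmatropic rearrangement of a propargylic sulfenate to an allenyl sulfoxide.

What is open can be put as questions. How high does the saddle point stand above the reactant? Does that number change when other levels are applied to the same geometries? And where does the path end, measured from its start?

A barrier is a number only once its kind of energy, its zero and its level are named. Throughout, unless something else is named, an energy here is an electronic energy at ωB97M-V/def2-TZVP on geometries from B3LYP-D3(BJ)/def2-SVP in the gas phase and a barrier is counted from the reactant at its lowest located minimum. On that footing, the calculation gives the step a 12.5 kcal/mol barrier at ωB97M-V/def2-TZVP//B3LYP-D3(BJ)/def2-SVP in the gas phase, in electronic energy, above the reactant at its lowest located minimum.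

Side by side, the barrier in electronic energy above the reactant at its lowest located minimum in the gas phase, always with the saddle point and the minima on both sides as optimised at B3LYP-D3(BJ)/def2-SVP, comes to 15.7 kcal/mol at B3LYP-D3(BJ)/def2-SVP, 13.4 kcal/mol at B3LYP-D3(BJ)/6-31G(d), 15.5 kcal/mol at M06-2X/def2-TZVP, 16.5 kcal/mol at ωB97X-D/6-311+G(d,p) and 12.5 kcal/mol at ωB97M-V/def2-TZVP.

For the first comparison, from B3LYP-D3(BJ)/def2-SVP to B3LYP-D3(BJ)/6-31G(d)//B3LYP-D3(BJ)/def2-SVP the barrier, counted from the reactant at its lowest located minimum, falls by 2.3 kcal/mol; both barriers are in electronic energy in the gas phase. For the second, from B3LYP-D3(BJ)/def2-SVP to M06-2X/def2-TZVP//B3LYP-D3(BJ)/def2-SVP the barrier, counted from the reactant at its lowest located minimum, moves by 0.2 kcal/mol: the two values count as about the same; both barriers are in electronic energy in the gas phase. For the third, from B3LYP-D3(BJ)/def2-SVP to ωB97X-D/6-311+G(d,p)//B3LYP-D3(BJ)/def2-SVP the barrier, counted from the reactant at its lowest located minimum, moves by 0.8 kcal/mol: the two values count as about the same; both barriers are in electronic energy in the gas phase.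

What remains is where the path ends, counted between its two minima. The path ends with a reaction energy of 1.1 kcal/mol at B3LYP-D3(BJ)/def2-SVP in the gas phase, in electronic energy, between the minima at the two ends of the path. The step shows a reaction energy of -7.8 kcal/mol at ωB97M-V/def2-TZVP//B3LYP-D3(BJ)/def2-SVP in the gas phase, in electronic energy, between the minima at the two ends of the path.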